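`C/[N:9]=[C:2](\C)[CH-:4][N+:7]#[C:1]c1ccccc1F`

The structure on the left is an open chain. C1 carries a fluorophenyl group, with the fluorine on the ring carbon next to the point of attachment, and a triple bond joins C1 to N7, which bears a formal positive charge. N7 is bonded to C4, a carbon with one hydrogen and a formal negative charge. C4 is bonded to C2, which carries a methyl group and a double bond to N9, and N9 carries the second methyl group.

What becomes of this chain? The drawn reaction answers that: `C/[N:9]=[C:2](\C)[CH-:4][N+:7]#[C:1]c1ccccc1F>>C[n:9]1[c:2](C)[cH:4][n:7][c:1]1-c1ccccc1F`

The step drawn here, read from left to right, is a ring closure of a C-imidoyl nitrile ylide to an imidazole.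

The heavy atoms of the chain run C1, N7, C4, C2, N9, so a bond from C1 to N9 closes it. C1-N9 forms. With the bonds of the product written out as localised, C1-N7 drops to a double bond, C2-N9 drops to a single bond and C4-C2 rises to a double bond. The product is a five-membered ring and carries no formal charges.

How high is the barrier to this closure? One saddle point can be quoted as several numbers, all of them correct, and each figure needs its convention stated beside it. Here the level is ωB97M-V/def2-TZVP//B3LYP-D3(BJ)/def2-SVP in the gas phase and the energies are given in electronic energy, unless something else is named; a barrier is counted from the reactant at its lowest located minimum. The closure meets a 3.4 kcal/mol barrier in electronic energy above the reactant at its lowest located minimum at ωB97M-V/def2-TZVP//B3LYP-D3(BJ)/def2-SVP in the gas phase.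

Does that number depend on the method applied to the structures? The geometries can stay fixed while the energy is evaluated anew, and that isolates this one choice. Keeping the structures of the saddle point and of the minima on both sides as B3LYP-D3(BJ)/def2-SVP gave them, the barrier in electronic energy above the reactant at its lowest located minimum in the gas phase is 1.8 kcal/mol at B3LYP-D3(BJ)/def2-SVP, 3.4 kcal/mol at B3LYP-D3(BJ)/6-31G(d), 3.4 kcal/mol at ωB97X-D/6-311+G(d,p), 2.3 kcal/mol at ωB97X-D/def2-SVP and 3.4 kcal/mol at ωB97M-V/def2-TZVP.

Measured from the method that produced the structures, how large is each move? In electronic energy in the gas phase, the change from B3LYP-D3(BJ)/def2-SVP to B3LYP-D3(BJ)/6-31G(d)//B3LYP-D3(BJ)/def2-SVP raises the barrier, counted from the reactant at its lowest located minimum, by 1.6 kcal/mol. Next, in electronic energy in the gas phase, the change from B3LYP-D3(BJ)/def2-SVP to ωB97X-D/6-311+G(d,p)//B3LYP-D3(BJ)/def2-SVP raises the barrier, counted from the reactant at its lowest located minimum, by 1.6 kcal/mol. Then, in electronic energy in the gas phase, the change from B3LYP-D3(BJ)/def2-SVP to ωB97X-D/def2-SVP//B3LYP-D3(BJ)/def2-SVP moves the barrier, counted from the reactant at its lowest located minimum, by 0.5 kcal/mol, which counts as about the same.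

Where does the step lead? It ends at the neutral ring. The closure shows a reaction energy of -58.6 kcal/mol in electronic energy between the minima at the two ends of the path at B3LYP-D3(BJ)/def2-SVP in the gas phase. The step has a reaction energy of -66.0 kcal/mol in electronic energy between the minima at the two ends of the path at ωB97M-V/def2-TZVP//B3LYP-D3(BJ)/def2-SVP in the gas phase.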